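In `CC(C)(C)[c:8]1[n:3][n:2][cH:6][n:5][n:4]1` the ring carbon C8 carries a tert-butyl group and the ring carbon C6 carries hydrogen, and each of these two carbons stands between two ring nitrogens. In `CO[C:10]#[CH:7]` the alkyne carbon C10 carries the methoxy group and the alkyne carbon C7 carries hydrogen. The step as drawn is `CC(C)(C)[c:8]1[n:3][n:2][cH:6][n:5][n:4]1.CO[C:10]#[CH:7]>>CO[C:10]1=[CH:7][C@H:6]2[N:2]=[N:3][C@:8]1(C(C)(C)C)[N:4]=[N:5]2`. Two bonds form, C8-C10 and C6-C7, so the carbon with the methoxy group joins the carbon with the tert-butyl group, and the terminal alkyne carbon joins the ring carbon that carries hydrogen. In the drawn product, C8-N3, C8-N4, N2-C6 and N5-C6 are single bonds, and N3-N2, N4-N5 and the former triple bond C7-C10 are double bonds. The step drawn here, read from left to right, is a Diels-Alder reaction of an azine with an alkyne.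

How high is the saddle point of this step, how much energy separates the two sides, and how far do these numbers differ from level to level? The saddle point and the minima on both sides were optimised at B3LYP-D3(BJ)/def2-SVP, and every other level here is a single point on those geometries. Unless the sentence names something else, read every energy as electronic energy at B3LYP-D3(BJ)/def2-SVP in the gas phase and every barrier as measured from the separated molecules. For the step as optimised, the calculation gives a barrier that comes to 14.7 kcal/mol in electronic energy above the separated molecules at B3LYP-D3(BJ)/def2-SVP in the gas phase. Across the whole step stands a reaction energy that comes to -48.3 kcal/mol in electronic energy between the separate, relaxed molecules of the two sides at B3LYP-D3(BJ)/def2-SVP in the gas phase.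

What becomes of these two numbers on the same structures at other levels? The first single point yields a barrier that comes to 22.4 kcal/mol in electronic energy above the separated molecules at B3LYP/6-31G(d)//B3LYP-D3(BJ)/def2-SVP in the gas phase. For the two sides it yields a reaction energy that comes to -41.2 kcal/mol in electronic energy between the separate, relaxed molecules of the two sides at B3LYP/6-31G(d)//B3LYP-D3(BJ)/def2-SVP in the gas phase. From B3LYP-D3(BJ)/def2-SVP to B3LYP/6-31G(d)//B3LYP-D3(BJ)/def2-SVP the barrier, counted from the separated molecules, rises by 7.7 kcal/mol; both barriers are in electronic energy in the gas phase.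

The next two levels share one basis set. The first of them brings a barrier that comes to 18.1 kcal/mol in electronic energy above the separated molecules at M06-2X/6-311+G(d,p)//B3LYP-D3(BJ)/def2-SVP in the gas phase, and the two sides are separated by a reaction energy that comes to -46.8 kcal/mol in electronic energy between the separate, relaxed molecules of the two sides at M06-2X/6-311+G(d,p)//B3LYP-D3(BJ)/def2-SVP in the gas phase. From B3LYP-D3(BJ)/def2-SVP to M06-2X/6-311+G(d,p)//B3LYP-D3(BJ)/def2-SVP the barrier, counted from the separated molecules, rises by 3.4 kcal/mol; both barriers are in electronic energy in the gas phase. The second of them brings a barrier that comes to 20.5 kcal/mol in electronic energy above the separated molecules at ωB97X-D/6-311+G(d,p)//B3LYP-D3(BJ)/def2-SVP in the gas phase, and the two sides are separated by a reaction energy that comes to -47.1 kcal/mol in electronic energy between the separate, relaxed molecules of the two sides at ωB97X-D/6-311+G(d,p)//B3LYP-D3(BJ)/def2-SVP in the gas phase. From B3LYP-D3(BJ)/def2-SVP to ωB97X-D/6-311+G(d,p)//B3LYP-D3(BJ)/def2-SVP the barrier, counted from the separated molecules, rises by 5.8 kcal/mol; both barriers are in electronic energy in the gas phase.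

One level remains, with a basis set of its own. It brings a barrier that comes to 19.5 kcal/mol in electronic energy above the separated molecules at ωB97M-V/def2-TZVP//B3LYP-D3(BJ)/def2-SVP in the gas phase, and the two sides are separated by a reaction energy that comes to -48.1 kcal/mol in electronic energy between the separate, relaxed molecules of the two sides at ωB97M-V/def2-TZVP//B3LYP-D3(BJ)/def2-SVP in the gas phase. From B3LYP-D3(BJ)/def2-SVP to ωB97M-V/def2-TZVP//B3LYP-D3(BJ)/def2-SVP the barrier, counted from the separated molecules, rises by 4.8 kcal/mol; both barriers are in electronic energy in the gas phase.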